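`BrC1(Br)CC(=[S:7])C1.CC(C)[C:2](=[O:4])[O:8][OH:3]`

One molecule is built on a ring of four carbon atoms. S7 is double-bonded to one ring carbon, a methylene group stands on each side of that carbon, and the ring carbon opposite bears two bromine atoms. In the other molecule, C2 carries an isopropyl group, the doubly bonded O4 and the singly bonded O8. O8 is joined to O3, and O3 bears H3, so the atoms next to O3 are O8 and H3.

Drawn as a whole, the step is `BrC1(Br)CC(=[S:7])C1.CC(C)[C:2](=[O:4])[O:8][OH:3]>>BrC1(Br)CC(=[S:7]=[O:3])C1.CC(C)[C:2]([OH:4])=[O:8]`. The step drawn here, read from left to right, is an oxidation of a thiocarbonyl compound at sulfur to a sulfine (a thiocarbonyl oxide) by a peracid.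

The drawing can be read bond by bond. S7-O3 forms and H3-O4 forms, while O3-H3 breaks and O3-O8 breaks. On the carboxyl side, O8-C2 rises to a double bond and C2-O4 drops to a single bond.

The saddle point and the minima on both sides were optimised at B3LYP-D3(BJ)/def2-SVP, and each other level named here is a single point on those geometries. How high does the saddle point stand at each level? How much energy separates the two sides of the reaction? And how far does each single point stand from the value at the geometry's own level?

The setting, unless another is named: electronic energy, B3LYP-D3(BJ)/def2-SVP, the gas phase, with a barrier measured from the separated molecules. For the geometry's own level the calculation finds an 8.0 kcal/mol barrier above the separated molecules, in electronic energy at B3LYP-D3(BJ)/def2-SVP in the gas phase.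

Now take the name of that level and change one part at a time. The first single point is stripped of the dispersion term and gives an 11.4 kcal/mol barrier above the separated molecules, in electronic energy at B3LYP/def2-SVP//B3LYP-D3(BJ)/def2-SVP in the gas phase. Another basis set, with the dispersion term back in place, gives an 8.9 kcal/mol barrier above the separated molecules, in electronic energy at B3LYP-D3(BJ)/6-31G(d)//B3LYP-D3(BJ)/def2-SVP in the gas phase. A third basis set brings a 7.8 kcal/mol barrier above the separated molecules, in electronic energy at B3LYP-D3(BJ)/def2-TZVP//B3LYP-D3(BJ)/def2-SVP in the gas phase. Two levels with other names remain. One of them stands at a 23.2 kcal/mol barrier above the separated molecules, in electronic energy at M06-2X/6-31G(d)//B3LYP-D3(BJ)/def2-SVP in the gas phase. The last of the six comes to an 18.7 kcal/mol barrier above the separated molecules, in electronic energy at ωB97X-D/def2-TZVP//B3LYP-D3(BJ)/def2-SVP in the gas phase.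

The products, the sulfine and the carboxylic acid, come next, taken in the same order of levels. The geometry's own level has a -33.7 kcal/mol reaction energy between the separate, relaxed molecules of the two sides, in electronic energy at B3LYP-D3(BJ)/def2-SVP in the gas phase. The single point stripped of the dispersion term has a -33.3 kcal/mol reaction energy between the separate, relaxed molecules of the two sides, in electronic energy at B3LYP/def2-SVP//B3LYP-D3(BJ)/def2-SVP in the gas phase. The second basis set brings a -32.1 kcal/mol reaction energy between the separate, relaxed molecules of the two sides, in electronic energy at B3LYP-D3(BJ)/6-31G(d)//B3LYP-D3(BJ)/def2-SVP in the gas phase. The third brings a -46.7 kcal/mol reaction energy between the separate, relaxed molecules of the two sides, in electronic energy at B3LYP-D3(BJ)/def2-TZVP//B3LYP-D3(BJ)/def2-SVP in the gas phase. The two levels with other names give a -31.5 kcal/mol reaction energy between the separate, relaxed molecules of the two sides, in electronic energy at M06-2X/6-31G(d)//B3LYP-D3(BJ)/def2-SVP in the gas phase, and then a -47.1 kcal/mol reaction energy between the separate, relaxed molecules of the two sides, in electronic energy at ωB97X-D/def2-TZVP//B3LYP-D3(BJ)/def2-SVP in the gas phase.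

That leaves the distance of each barrier from the geometry's own level, beginning with the dispersion term. At B3LYP-D3(BJ)/def2-SVP, in electronic energy, the D3(BJ) dispersion term lowers the barrier, counted from the separated molecules, by 3.4 kcal/mol.

The two basis sets are next. Set against B3LYP-D3(BJ)/def2-SVP, B3LYP-D3(BJ)/6-31G(d)//B3LYP-D3(BJ)/def2-SVP moves the barrier, counted from the separated molecules, by 0.9 kcal/mol: the two values count as about the same; both barriers are in electronic energy in the gas phase. In the same way, set against B3LYP-D3(BJ)/def2-SVP, B3LYP-D3(BJ)/def2-TZVP//B3LYP-D3(BJ)/def2-SVP moves the barrier, counted from the separated molecules, by 0.2 kcal/mol: the two values count as about the same; both barriers are in electronic energy in the gas phase.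

The two levels with other names close the series. Set against B3LYP-D3(BJ)/def2-SVP, M06-2X/6-31G(d)//B3LYP-D3(BJ)/def2-SVP raises the barrier, counted from the separated molecules, by 15.2 kcal/mol; both barriers are in electronic energy in the gas phase. For the last level, set against B3LYP-D3(BJ)/def2-SVP, ωB97X-D/def2-TZVP//B3LYP-D3(BJ)/def2-SVP raises the barrier, counted from the separated molecules, by 10.7 kcal/mol; both barriers are in electronic energy in the gas phase.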